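`CS[C:5](=[S:9])[O:6][C@@H:2](C)[CH2:3]C#N>>CS[C:5]([SH:9])=[O:6].C/[CH:2]=[CH:3]\C#N`

`CS[C:5](=[S:9])[O:6][C@H:2](C)[CH2:3]C(C)C>>CS[C:5]([SH:9])=[O:6].CC(C)/[CH:3]=[CH:2]\C`

The two reactions shown share their class: either one, taken from left to right as drawn, is a Chugaev elimination.

One group on C2 differs: it is cyanomethyl in the cyanomethyl member and isobutyl in the isobutyl member. Its methylene carbon is C3, and what stands on C3 beyond the hydrogens is a cyano group in the one and an isopropyl group in the other. Each left-hand side is one molecule, a xanthate: C5 bears a methylthio group, the thione sulfur S9 and O6, and O6 is bonded to C2. Each right-hand side is two molecules. One of them is the same for both members: C5 with O6 and S9, and the former H3 on S9. The other is an alkene built on C2 and C3.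

For both members, H3-S9 is the new bond, and H3-C3 and C2-O6 are lost. C3-C2 rises to a double bond, O6-C5 rises to a double bond, and C5-S9 drops to a single bond.

On the left-hand side, the cyano or isopropyl group stands on C3, an atom whose bonds change, and next to C2. On the right-hand side, it stands on the alkene carbon C3.

Neither the kind of energy nor the level changes: each number is an electronic reaction energy at B3LYP-D3(BJ)/def2-SVP; reaction energies are ranked with their signs, the more negative being the lower, and not ranked at 1.0 kcal/mol or less apart; in the solvent model no structure is relaxed again: reactants and products stand as optimised in the gas phase; one definition serves both members: right-hand side less left-hand side, taken between the separate, relaxed molecules of the two sides.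

The cyanomethyl member's reaction energy in the gas phase amounts to 12.9 kcal/mol, the isobutyl member's to 17.4 kcal/mol: a difference of 4.5 kcal/mol, and the cyanomethyl member lies lower.

The reaction energies in a conductor-like polarizable continuum model of toluene are 12.1 kcal/mol (the cyanomethyl member) and 16.9 kcal/mol (the isobutyl member): the cyanomethyl member is lower in reaction energy by 4.8 kcal/mol.

The difference, the isobutyl member's reaction energy less the cyanomethyl member's, is itself a reaction energy: that of a formal exchange, the isobutyl member's reaction run forwards and the cyanomethyl member's run backwards.

Putting the conductor-like model of toluene in place of the gas phase shifts the cyanomethyl member's reaction energy by -0.8 kcal/mol and the isobutyl member's by -0.5 kcal/mol; the difference was +4.5 kcal/mol and becomes +4.8 kcal/mol: a change of 0.3 kcal/mol.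

For 75 pairs from 92 reactions of the class, a reaction energy shifts by 0.6 kcal/mol in the median, a difference by 0.2 kcal/mol (sizes only); eight in ten differences change by 0.5 kcal/mol at most; a lower member can be named in the gas phase in 61 pairs: in the conductor-like model of toluene the same member is lower in 60, the other in none, and the call is too close in 1; this pair was itself counted.

Given a further pair from this class, no correction is applied: the difference in the gas phase is taken over in the conductor-like model of toluene, and eight times out of ten that misses by 0.5 kcal/mol or less; the ranking is kept in 60 of 61 ranked pairs; the 0.2 kcal/mol of a difference compares with 0.6 kcal/mol for a reaction energy on its own: at least double; the counts compare one setting with the other and give no verdict on the continuum model.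

This pair's own difference changes by 0.3 kcal/mol between the two settings, within the rule's 0.5 kcal/mol; and the cyanomethyl member keeps the lower reaction energy from the gas phase to the conductor-like model of toluene.

How often such an estimate holds was counted on some computed cases of the class; for further cases it may hold less often.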